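I read the groups before anything else. The difluoromethyl member is drawn as `Cl[C:3]1=[CH:6]C[CH:1]=[CH:2]1.FC(F)[CH:5]=[O:7]>>FC(F)[C@@H:5]1[C@H:6]2C[C@H:1]([CH:2]=[C:3]2Cl)[O:7]1`. The five-membered ring `Cl[C:3]1=[CH:6]C[CH:1]=[CH:2]1` carries chlorine on C3, and C3 is bonded to C6. The aldehyde `[O:7]=[CH:5]C(F)F` has its difluoromethyl group on C5, the carbonyl carbon. The cyclobutyl member uses the same ring with the aldehyde `[O:7]=[CH:5]C1CCC1`, and its cyclobutyl group stands on that same C5. That is the one change. It sits directly on an atom that gains a bond.

Now the bonds. Two bonds form: C6-C5 and C1-O7. C5-O7 drops to a single bond. C6-C3 drops to a single bond. C2-C1 drops to a single bond. C3-C2 rises to a double bond.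

What should the group do? The forecaster reasoned that the diene would supply electrons to the carbonyl. The forecaster expected a more electron-poor carbonyl to ease bond formation. The two fluorines should pull density away from C5. The cyclobutyl group should donate weakly into the carbonyl. The forecaster expected the difluoromethyl member to have the lower barrier, and it guessed the size of the gap too.

I need energies now. The level is ωB97M-V/def2-TZVP//B3LYP-D3(BJ)/def2-SVP in the gas phase, the energies are given in electronic energy and a barrier is counted from the separated molecules, unless something else is named. The blind forecast that the difluoromethyl member would have the lower barrier holds: the barrier in electronic energy above the separated molecules at ωB97M-V/def2-TZVP//B3LYP-D3(BJ)/def2-SVP in the gas phase for the difluoromethyl member, 12.6 kcal/mol, is lower than that for the cyclobutyl member, 18.2 kcal/mol. On the size of the gap, the blind forecast of 5.0 kcal/mol for the gap by which the difluoromethyl member would lie below the other, both barriers taken in electronic energy above the separated molecules at ωB97M-V/def2-TZVP//B3LYP-D3(BJ)/def2-SVP in the gas phase, came out 0.6 kcal/mol too small, which counts as a hit. Going from the difluoromethyl member to the cyclobutyl member, the barrier in electronic energy above the separated molecules at ωB97M-V/def2-TZVP//B3LYP-D3(BJ)/def2-SVP in the gas phase of the cyclobutyl member lies 5.6 kcal/mol above that of the difluoromethyl member.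

Now I look inside each transition state, bond by bond. By bond order is meant the Wiberg bond order in the IAO basis, by charge the IAO charge, at B3LYP-D3(BJ)/def2-SVP. The group stands on C5. The bond to ask about next is C6-C5. The two members are about the same in the share of its change in bond order that C6-C5 has made, the charge on C6, the charge on C1 and the charge on O7, all at the transition state. I commit to that and move on. The other new bond is C1-O7. The share of its change in bond order that C1-O7 has made at the transition state of the difluoromethyl member, 31%, is smaller than that at the transition state of the cyclobutyl member, 37%. Next I compare the two new bonds within each member. At the transition state of the difluoromethyl member, C1-O7 is less advanced than C6-C5. At the transition state of the cyclobutyl member, C1-O7 is less advanced than C6-C5.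

C5 itself carries the group, so I read its charge. The charge on C5 at the transition state of the cyclobutyl member, 0.16 e, is more positive than that at the transition state of the difluoromethyl member, 0.13 e.

Where does each saddle point stand on the path? The transition state is central in both members.

Where does the step end? The reaction energy in electronic energy between the separate, relaxed molecules of the two sides at ωB97M-V/def2-TZVP//B3LYP-D3(BJ)/def2-SVP in the gas phase for the difluoromethyl member, -19.1 kcal/mol, is lower than that for the cyclobutyl member, -13.3 kcal/mol.

One comparison remains. The barrier in electronic energy above the separated molecules at B3LYP-D3(BJ)/def2-SVP in the gas phase for the difluoromethyl member, 7.8 kcal/mol, is lower than that for the cyclobutyl member, 14.0 kcal/mol.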